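`COc1cc2nccc(Oc3cc[c:3]([NH:6][C:4](=[O:2])[N:5]4[CH2:1]CNC[CH2:7]4)nc3)c2cc1OC`

A quinoline ring carries methoxy groups on its benzene portion, and its pyridine portion bears an ether oxygen that leads to a separate pyridine ring. On that separate ring, C3 stands beside the ring nitrogen and carries N6, which holds a hydrogen and links the aromatic part to the carbonyl carbon C4. C4 bears O2 and also N5, a nitrogen of a piperazine ring whose opposite nitrogen holds a hydrogen. The whole is drawn thus: `COc1cc2nccc(Oc3cc[c:3]([NH:6][C:4](=[O:2])[N:5]4[CH2:1]CNC[CH2:7]4)nc3)c2cc1OC`. What happens here is a turn about the carbon-nitrogen bond of a urea. The bond C4-N5 acts as the axis: C4 holds O2 and N6 on its side, and N5 holds the ring methylene carbons C1 and C7 on its own side. The piperazine ring turns about this axis, while the quinoline and pyridine rings stay attached through N6 and fold along with the rest. Both energies and geometries are those of the neural network potential OrbMol v2. The drawing leaves these questions open. Which methylene carbon faces O2 at each end of the turn? How far does the ring swing at the top of the barrier? Does C4-N5 stretch there, and does N5 stay flat or fold into a pyramid? Do C4-O2 and the N6 side take part? How much energy does the passage cost, and do the ends differ?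

The answers begin with the ring carbons. In the starting form C1 stands on the side of O2, and in the final form C7 does. The drawing makes C1 and C7 equivalent: the two ends differ only in how the rest is folded. At the top of the barrier the torsion O2-C4-N5-C1 comes to 61°; it is about 5° in the starting form and about 155° in the final form. In the starting form the torsion O2-C4-N5-C7 is about -175°, at the top of the barrier -67°, in the final form about 15°. At the top of the barrier both groups on N5 lean toward O2, one on each face of the carbonyl plane. The bond lengths and angles follow. C4-N5 is 1.37 Å in the starting form, 1.43 Å at the top of the barrier and 1.38 Å in the final form. The sum of the three bond angles at N5 is 360° in the starting form, about 340° at the top of the barrier and 349° in the final form. Only one of the two paths over the top was calculated. C4-O2 keeps the value 1.22 Å from start to end. The departure from flat about N6-C4 goes from about 5° through about 0° at the top of the barrier to about 0°. The measure is gas-phase electronic energy, from the first minimum, where nothing else is named. The turn begins with a climb of 9.8 kcal/mol in electronic energy to the saddle point. Opposite it stands 8.5 kcal/mol in electronic energy for the reverse step. The second minimum sits 1.3 kcal/mol above the first in electronic energy. Thermal corrections lead to a free energy barrier of 10.5 kcal/mol at 298 K and one atmosphere (low modes treated after Grimme). The barrier is that of a single starting conformer. In free energy at 298 K, end minus start is 1.6 kcal/mol. OrbMol v2 was fitted to ωB97M-V/def2-TZVPD.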